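`CC(C)[N:5]=[N+:4]=[N-:1].C[C:9]#[C:2]Br>>CC(C)[n:5]1[n:4][n:1][c:9](C)[c:2]1Br`

`CC(C)(C)[N:5]=[N+:4]=[N-:1].C[C:9]#[C:2]Br>>CC(C)(C)[n:5]1[n:4][n:1][c:9](C)[c:2]1Br`

The pair shown is made of two reactions of a single class: each time, from left to right as drawn, a 1,3-dipolar cycloaddition of an azide to an alkyne.

Both reactions start from the same alkyne, `C[C:9]#[C:2]Br`, with a methyl group on C9 and bromine on C2. On the left-hand side of the isopropyl member its partner is the azide `CC(C)[N:5]=[N+:4]=[N-:1]`; on that of the tert-butyl member its partner is the azide `CC(C)(C)[N:5]=[N+:4]=[N-:1]`. The right-hand side of each reaction is a single molecule, `CC(C)[n:5]1[n:4][n:1][c:9](C)[c:2]1Br` for the isopropyl member and `CC(C)(C)[n:5]1[n:4][n:1][c:9](C)[c:2]1Br` for the tert-butyl member: a triazole, with a five-membered ring of N5, N4, N1, C9 and C2. The changes in bonding are the same in both members. Two new bonds form, N5-C2 and N1-C9, and these close the ring. The triple bond between C2 and C9 is gone, and a ring bond joins these two atoms. The azide's drawn double bonds N5-N4 and N4-N1 are gone as well, replaced by ring bonds, and the formal charges on N4 and N1 are lost. The one changed group is the group on N5: isopropyl in the isopropyl member, tert-butyl in the tert-butyl member. On the left-hand side it is bonded to N5, the end atom of the azide chain. On the right-hand side it is bonded to N5 as a ring atom, next to C2. On both sides it stands directly on an atom whose bonds change.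

The four numbers rest on the structures optimised at B3LYP-D3(BJ)/def2-SVP; the reaction energies compared are electronic ones, for the gas phase; either member's reaction energy is a difference between the separate, relaxed molecules of the two sides: right-hand side less left-hand side; lower means further towards the negative; at 1.0 kcal/mol or less apart, two reaction energies are too close to call. At B3LYP-D3(BJ)/def2-SVP the reaction energy of the isopropyl member is -76.5 kcal/mol and that of the tert-butyl member -73.3 kcal/mol; the isopropyl member's reaction energy is the lower of the two, by 3.2 kcal/mol. For the reaction energy at B3LYP-D3(BJ)/def2-TZVP the calculation returns -68.9 kcal/mol for the isopropyl member and -65.6 kcal/mol for the tert-butyl member; the difference comes to 3.3 kcal/mol, and the lower value belongs to the isopropyl member. The tert-butyl member's reaction energy less the isopropyl member's equals the energy of an exchange on paper, in which the tert-butyl member's reaction runs forwards and the isopropyl member's backwards. The shifts from B3LYP-D3(BJ)/def2-SVP to B3LYP-D3(BJ)/def2-TZVP are +7.6 kcal/mol (the isopropyl member) and +7.7 kcal/mol (the tert-butyl member); the difference reads +3.2 kcal/mol at B3LYP-D3(BJ)/def2-SVP and +3.3 kcal/mol at B3LYP-D3(BJ)/def2-TZVP and so changes by 0.1 kcal/mol. From 504 reactions of this class 697 pairs were formed and counted: the median shift of a reaction energy is 8.3 kcal/mol in size, the median change of a difference 0.5 kcal/mol; eight in ten differences change by 0.9 kcal/mol or less; a lower member is named at B3LYP-D3(BJ)/def2-SVP in 438 pairs; at B3LYP-D3(BJ)/def2-TZVP that member stays lower in 390, gives way in none, and the call is too close in 48; this pair is one of the pairs counted for the class. For a pair of the class that was not counted, take the difference at B3LYP-D3(BJ)/def2-TZVP to be its value at B3LYP-D3(BJ)/def2-SVP: within 0.9 kcal/mol of that value eight times out of ten; in 390 of the 438 ranked pairs the lower member stays the same; for a single reaction energy the median shift is 8.3 kcal/mol: at least twice a difference's 0.5 kcal/mol; the counts compare one setting with the other and give no verdict on either level. This pair's own difference changes by 0.1 kcal/mol between the two settings, within the rule's 0.9 kcal/mol; at B3LYP-D3(BJ)/def2-SVP as at B3LYP-D3(BJ)/def2-TZVP, the lower reaction energy belongs to the isopropyl member.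

How often such an estimate holds was counted on some computed cases of the class; for further cases it may hold less often.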